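What has to change for `C/C=C/C=C/Cl` and `CC=O` to become `C[C@@H]1C=C[C@H](Cl)O[C@@H]1C`? Read off the labelled reaction, `C/[CH:2]=[CH:9]/[CH:4]=[CH:6]/Cl.C[CH:5]=[O:7]>>C[C@@H:2]1[CH:9]=[CH:4][C@H:6](Cl)[O:7][C@@H:5]1C`, two bonds form: C2-C5 is a new bond between a carbon end of the diene chain and the aldehyde carbon, and C6-O7 is a new bond between the chlorine-bearing carbon and the aldehyde oxygen. Inside the chain, C2-C9 drops to a single bond, C4-C6 drops to a single bond, and C9-C4 rises to a double bond. The carbonyl bond C5-O7 drops to a single bond. The product as drawn is a six-membered ring that holds one oxygen, with chlorine on the carbon next to it.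

At the saddle point the reacting atoms form a ring of six atoms, and its shape is endo. The saddle point and the minima on both sides were optimised at B3LYP-D3(BJ)/def2-SVP, with gas phase as the medium; every other level named below is a single point on those structures.

A sceptic then asks three things. How high is the barrier at the geometry's own level? What do the other two levels make of it? And what does the reaction energy come to at each?

Before any number is quoted its convention has to be known: energies are given in electronic energy at B3LYP-D3(BJ)/def2-SVP in the gas phase, unless something else is named, and a barrier is counted from the separated molecules.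

For the barriers, with the saddle point and the minima on both sides kept as optimised at B3LYP-D3(BJ)/def2-SVP, the barrier in electronic energy above the separated molecules in the gas phase comes to 21.9 kcal/mol at B3LYP-D3(BJ)/def2-SVP, 25.4 kcal/mol at B3LYP-D3(BJ)/def2-TZVP and 22.1 kcal/mol at PBE0-D3(BJ)/def2-TZVP.

Next comes the energy of the whole step. At the geometry's own level the calculation finds a reaction energy of -27.2 kcal/mol in electronic energy between the separate, relaxed molecules of the two sides at B3LYP-D3(BJ)/def2-SVP in the gas phase. The single point with the same functional name yields a reaction energy of -19.7 kcal/mol in electronic energy between the separate, relaxed molecules of the two sides at B3LYP-D3(BJ)/def2-TZVP//B3LYP-D3(BJ)/def2-SVP in the gas phase. The remaining level returns a reaction energy of -28.4 kcal/mol in electronic energy between the separate, relaxed molecules of the two sides at PBE0-D3(BJ)/def2-TZVP//B3LYP-D3(BJ)/def2-SVP in the gas phase.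

What is left is the distance of each barrier from that of the geometry's own level, taken in the same order. To begin, in electronic energy in the gas phase, the change from B3LYP-D3(BJ)/def2-SVP to B3LYP-D3(BJ)/def2-TZVP//B3LYP-D3(BJ)/def2-SVP raises the barrier, counted from the separated molecules, by 3.5 kcal/mol. For the other level, in electronic energy in the gas phase, the change from B3LYP-D3(BJ)/def2-SVP to PBE0-D3(BJ)/def2-TZVP//B3LYP-D3(BJ)/def2-SVP moves the barrier, counted from the separated molecules, by 0.2 kcal/mol, which counts as about the same.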